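Let us begin with what the forecaster could see: the structures, the bonds that change, the level, the medium and the question put to it. Every number of the calculation was hidden from it. We write the step on the board as it was given: `C[Si:1](C)(C)[C@H:7]1[CH:2]=[CH:6][C:3](c2ccco2)=[CH:9]1>>C[Si:1](C)(C)[C@@H:2]1[CH:7]=[CH:9][C:3](c2ccco2)=[CH:6]1`. As drawn, from left to right, this step is a [1,5]-sigmatropic shift of a silyl group around a cyclopentadiene ring.

Let us read the drawing slowly. The ring has five carbons, and one of them is saturated. On the left, C7 is that saturated carbon, and it bears one hydrogen and the trimethylsilyl group through Si1. Its ring neighbours are C2 and C9. C2 is double-bonded to C6, C6 joins C3, C3 is double-bonded to C9, and C9 joins C7. A furan ring hangs on C3 through its carbon next to oxygen. On the right, Si1 stands on C2, and C2 is now the saturated carbon. So Si1-C7 breaks and Si1-C2 forms. C7-C9 rises to a double bond, and so does C6-C3. C2-C6 drops to a single bond, and C3-C9 drops to a single bond. On the left C9 lies between the silicon-bearing carbon and C3; on the right C6 has that place.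

From these structures the forecaster reasoned that the long, polarizable bond from silicon to carbon would let the silyl group slide along the ring. It expected the silicon to stand about equally far from C7 and C2 at the transition state. The forecaster argued that both sides were essentially the same compound with the ring relabelled. The forecaster concluded that the transition state should be central. It expected the furyl group to feed some density into the ring at the transition state. That donation should trim the barrier slightly. The forecaster also judged that the barrier should lie below that of the corresponding hydrogen shift. It guessed one figure for the barrier and one stretched length shared by both silicon-carbon bonds.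

Now we turn to the calculation, and to the geometry of the saddle point. The optimised structure has a single imaginary frequency of 305i cm-1, and the path runs in one stage. On the departing side the silicon starts out with an Si1-C7 distance of 1.94 Å at the reactant end of the path. At the saddle point we find an Si1-C7 distance of 2.21 Å at the transition state. The forecast of 2.25 Å for Si1-C7 was 0.04 Å too long, which counts as a hit. The arriving side has an Si1-C2 distance of 2.21 Å. The forecast of 2.25 Å for Si1-C2 was 0.04 Å too long, which counts as a hit. The path then ends with an Si1-C2 distance of 1.94 Å at the product end of the path.

How far have the bonds come at that point? Here bond orders are Wiberg bond orders in the IAO basis and charges are IAO charges, at B3LYP-D3(BJ)/def2-SVP. The two silicon-carbon contacts show a bond order of 0.38 for Si1-C7 at the transition state and a bond order of 0.37 for Si1-C2. The two ring bonds on their way to double show a bond order of 1.36 for C7-C9 and a bond order of 1.37 for C6-C3. The two ring bonds that start double show a bond order of 1.37 for C2-C6 and a bond order of 1.37 for C3-C9. Si1-C7 has made 52% of its change in bond order, and Si1-C2 has made 48% of its change in bond order. The two forming and breaking bonds have made 50% of their change in bond order on average, and the step has a synchronicity of 0.96 at the transition state. The blind forecast that the transition state would be central holds: this is a central transition state. Along the path Si1-C7 and Si1-C2 change together.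

Charges come next, taken atom by atom. On the migrating atom we read Si1 with a charge of 1.13 e at the reactant end of the path beside Si1 with a charge of 1.14 e at the transition state. The carbon it departs from has C7 with a charge of -0.36 e at the reactant end of the path beside C7 with a charge of -0.24 e at the transition state. The carbon it arrives at has C2 with a charge of -0.16 e at the reactant end of the path beside C2 with a charge of -0.24 e at the transition state.

What is left is the height of the climb. Barriers are counted from the reactant at its lowest located minimum; unless something else is named they are given in electronic energy, in the gas phase, at ωB97M-V/def2-TZVP//B3LYP-D3(BJ)/def2-SVP. The two ends of the step come with a reaction energy in electronic energy between the separate, relaxed molecules of the two sides at ωB97M-V/def2-TZVP//B3LYP-D3(BJ)/def2-SVP in the gas phase that comes to 0.0 kcal/mol. What does a surrounding medium do to the climb? Going from the gas phase to the SMD (solvation model based on density) continuum model of acetonitrile at B3LYP-D3(BJ)/def2-SVP, in electronic energy, moves the barrier, counted from the reactant at its lowest located minimum, by 0.7 kcal/mol, which counts as about the same. Going from the gas phase to the SMD (solvation model based on density) continuum model of toluene at B3LYP-D3(BJ)/def2-SVP, in electronic energy, moves the barrier, counted from the reactant at its lowest located minimum, by 0.3 kcal/mol, which counts as about the same. Back in the gas phase, we compare the functionals. Keeping the structures of the saddle point and of the minima on both sides as B3LYP-D3(BJ)/def2-SVP gave them, the barrier in electronic energy above the reactant at its lowest located minimum in the gas phase is 15.4 kcal/mol at B3LYP-D3(BJ)/def2-SVP, 12.9 kcal/mol at M06-2X/6-31G(d), 13.0 kcal/mol at M06-2X/def2-TZVP, 13.3 kcal/mol at PBE0-D3(BJ)/def2-SVP and 14.0 kcal/mol at ωB97M-V/def2-TZVP. The blind forecast of 13.5 kcal/mol for the barrier in electronic energy above the reactant at its lowest located minimum at ωB97M-V/def2-TZVP//B3LYP-D3(BJ)/def2-SVP in the gas phase was 0.5 kcal/mol too low, which counts as a hit.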